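Reactant end of the path, every bond still as drawn on the left: `O=c1o[cH:6][cH:5][cH:4][cH:3]1.c1ccc(C[CH:8]=[CH2:2])cc1>>O=C1O[C@H:6]2[CH:5]=[CH:4][C@@H:3]1[C@H:8](Cc1ccccc1)[CH2:2]2`.

As drawn, from left to right, this step is a Diels-Alder reaction of a 2-pyrone with an alkene.

The left-hand ring is six-membered, five carbons and one oxygen, with a carbonyl group next to the ring oxygen. Reading the labels round the pyrone: C6 is bonded to the ring oxygen, C3 is bonded to the carbonyl carbon, and C4 and C5 lie between them. Written with localised bonds, C3-C4 and C5-C6 are the ring's double bonds and C4-C5 is a single bond. On the other partner, C2 is the methylene end of the alkene and C8 is the alkene carbon that carries the benzyl group. C3, C4, C5 and C6 carry one hydrogen each, C8 carries one, and C2 carries two.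

Two bonds form: C3-C8 and C6-C2. Each joins one end of the stretch C3 to C6 with one alkene carbon. C8-C2 drops to a single bond, as do C3-C4 and C5-C6, and C4-C5 rises to a double bond. On the right, C3, C4, C5, C6, C2 and C8 make up a new carbocycle, and the ester group bridges C6 and C3. The carbonyl group and the benzyl group are drawn alike on both sides. The product as drawn has stereocentres at C3, C6 and C8.

Conventions for these notes. What follows is electronic energy at B3LYP-D3(BJ)/def2-SVP in the gas phase wherever nothing else is named, with each barrier counted from the complex of the two partners. Bond orders are Wiberg bond orders in the IAO basis.

Where on the path does the transition state lie? The transition state lies at 46% of the stretch of the path in which the bonds change. The pairs to watch there are C3 with C8 and C6 with C2, and 46% of the way along the stretch of the path in which the bonds change the electronic energy at B3LYP-D3(BJ)/def2-SVP in the gas phase lies 21.3 kcal/mol above the complex of the two partners; C3-C8 measures 2.33 Å (bond order 0.32), C6-C2 measures 2.11 Å (0.43).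

How high is the barrier? The calculation gives a barrier above the complex of the two partners, in electronic energy at B3LYP-D3(BJ)/def2-SVP in the gas phase that comes to 21.3 kcal/mol. Right beside it stands a barrier above the complex of the two partners, in electronic energy at ωB97M-V/def2-TZVP//B3LYP-D3(BJ)/def2-SVP in the gas phase that comes to 24.2 kcal/mol.

How far have the bond changes come at the transition state? Judged by how far the bond changes have come at the transition state, 39% on average (under 40% early, over 60% late), the transition state is early; the per cent of the stretch says where it lies on the way, which is another measure. The path has a single stage.

Next stop on the path, with C3-C8 and C6-C2 again in view: 76% of the way along the stretch of the path in which the bonds change the electronic energy at B3LYP-D3(BJ)/def2-SVP in the gas phase lies 6.2 kcal/mol above the complex of the two partners; C3-C8 measures 2.06 Å (bond order 0.68), C6-C2 measures 1.76 Å (0.84). The path goes on beyond the point at 76% of that stretch: the energy there is still 28.4 kcal/mol above the minimum at the product end of the path. The step has a -22.2 kcal/mol reaction energy between the minima at the two ends of the path, in electronic energy at B3LYP-D3(BJ)/def2-SVP in the gas phase.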